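`[Rh+2:3]<-1<-2<-3<-4(<-[n:2]5c(cc(cc5-c5[cH:6]cc(O)cc5)-c5ccccc5)N(C)CC(C)C)(<-[c-]5([c]1([c]2([c]3(C)[c]45C)C)C)C)[O:5]C(=[O:1])C`

Begin with the organic partner, a pyridine ring held on Rh3 through N2. The carbon on one side of N2 carries an amino group with a methyl and an isobutyl arm, the carbon on the other side carries a hydroxyaryl ring, and a phenyl ring sits opposite N2. Here is the step: `[Rh+2:3]<-1<-2<-3<-4(<-[n:2]5c(cc(cc5-c5[cH:6]cc(O)cc5)-c5ccccc5)N(C)CC(C)C)(<-[c-]5([c]1([c]2([c]3(C)[c]45C)C)C)C)[O:5]C(=[O:1])C>>[Rh+2:3]1<-2<-3<-4<-5(<-[n:2]6c(cc(-c7ccccc7)cc6-c6[c:6]1cc(cc6)O)N(CC(C)C)C)(<-[c-]1([c]2([c]5(C)[c]3(C)[c]41C)C)C)<-[O:5]=C([OH:1])C`. The step is a carbon-hydrogen cleavage at rhodium in which a bound carboxylate takes the hydrogen. What sits on the metal? In the starting complex Rh3 holds pentamethylcyclopentadienyl and acetate. O5 is the acetate oxygen on the metal and O1 is its carbonyl partner, while C6 lies on the hydroxyaryl ring, beside the link to the pyridine, and carries the former H6. At the start C6 is within reach of Rh3, a contact that is not drawn. As drawn, Rh3-C6 and H6-O1 form, and C6-H6 breaks. The new ring holds Rh3, N2, C6 and the carbons of the link between the aromatic rings. The origin of the coordinates and energies is the neural network potential OrbMol v2. The complex is a singly charged cation, taken without a counterion. The start is the form with one carboxylate arm free, and the cost of reaching it from the chelate is left out. This is one step of the cycle, from a complex taken as formed.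

A forecaster saw the kind of step, the drawing and a short note on the start, and no number. The forecaster reasoned that the metal started saturated (a mistake, since as drawn it has an open coordination site) and cationic, with C6 already near Rh3 and O1 near H6, and pictured one concerted, ring-shaped transfer with little reorganisation. That preorganised start and an electrophilic metal pointed the forecaster to a moderate barrier rather than a large one. The amino group beside N2, it thought, crowded the methylated ring and the acetate, which destabilised the start but also resisted the flattening needed for the metallacycle, and it assumed these effects nearly cancelled, while the hydroxy group, meta to C6, seemed to matter little. For the product it weighed a strong rhodium-aryl bond against the change from an anionic oxygen donor to a weak neutral acetic acid carbonyl donor, with the amino group pressed against the ring methyls, and it settled on a step slightly uphill. At the saddle point it pictured a fairly central hydrogen transfer, with the bond from Rh3 to C6 already almost formed.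

Now the calculation. OrbMol v2 approximates ωB97M-V/def2-TZVPD, and a small network taught at this level on similar steps corrected the electronic energies. Zero-point energy is left out of the electronic energies, while a hydrogen moves in this step. Barriers start from the first minimum, in gas-phase electronic energy. How tall is the climb? The path climbs a barrier that comes to 8.7 kcal/mol. The path started from one initial conformer. And the forecast? On the barrier the forecaster said 15.0 kcal/mol, which is 6.3 kcal/mol too high. The second minimum sits 11.1 kcal/mol below the first, and that leaves 19.8 kcal/mol for the reverse step. The guess for the end minus the start, 4.0 kcal/mol, proved 15.1 kcal/mol too high.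

Now follow the atoms. Rh3-C6 is 2.58 Å before the step, 2.20 Å at the saddle point and 2.01 Å after the step. On Rh3-C6 at the saddle the forecaster named 2.21 Å, which is 0.01 Å too long. Where is the hydrogen during the transfer? C6-H6 passes from 1.09 Å before the step to 1.31 Å at the transition state, and H6-O1 is 1.33 Å in the transition state and 0.98 Å after the step. The guess of 1.36 Å for C6-H6 at the transition state ended up 0.05 Å too long. The angle C6-H6-O1 measures 165° at the transition state. And the acetate oxygen on the metal? Rh3-O5 runs from 2.08 Å through 2.12 Å at the saddle to 2.18 Å. The angle O5-Rh3-C6 measures 94° at the transition state. Last, the angle N2-Rh3-C6 is 76° at the transition state and 79° after the step.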